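Bonds to be made and broken in this step, `C[C:1](=[N:8]/N)/[C:4](C)=[CH:3]/N>>C[C:1]1=[C:4](C)[C@@H:3](N)[N:8]1N`: C3-N8 forms, no bond breaks outright, and three others change order. Steps of two public data sets, computed anew, with the same pattern of forming, breaking and order-changing bonds between the same elements make up its class.

The starting molecule is an open chain with no ring and no formal charge. Its backbone runs N8, C1, C4, C3, and the two ends of that run are the atoms that have to join. It holds two double bonds, one between C1 and N8 and one between C4 and C3, and a single bond between C1 and C4 links them. C1 bears a methyl group. N8 bears an amino group through a nitrogen-nitrogen bond, so that end of the molecule is a hydrazone. C4 bears a second methyl group. C3 bears one hydrogen and a second amino group, so the other end is an enamine. The two methyl groups and the two amino groups have no bond on the list of changes, and no hydrogen changes its place.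

Now the changes themselves. C3-N8 is the new single bond between the two ends. C4-C3 drops to a single bond. C1-N8 drops to a single bond as well. C1-C4 rises to a double bond. At the saddle point the reacting atoms form a ring of four atoms.

The product has a new four-membered ring made of C1, C4, C3 and N8, with its one double bond between C1 and C4. N8 now bears three single bonds, to C1, to C3 and to its amino group. C3 is now a stereocentre, bearing hydrogen, its amino group, C4 and N8.

The geometries come from B3LYP-D3(BJ)/def2-SVP; the barriers, electronic energies in the gas phase, count from the minimum at the reactant end of the path. This step's barrier is 50.5 kcal/mol at B3LYP/def2-SVP and 50.4 kcal/mol at B3LYP-D3(BJ)/def2-SVP: it moves by -0.1 kcal/mol. For that change the class's median is -0.1 kcal/mol over 261 steps computed alike; eight of ten lie between -0.7 kcal/mol and +0.4 kcal/mol; this step lies inside that span. A small median move, -0.1 kcal/mol: what counts on a next step of this class computed alike is the allowance, 0.6 kcal/mol around the barrier at B3LYP/def2-SVP with the median added: it held in eight of ten or more of these steps. For this step too the sum came within the allowance: 50.4 kcal/mol, 0.0 kcal/mol from its barrier at B3LYP-D3(BJ)/def2-SVP; without the median added the miss is 0.1 kcal/mol; this step is itself among the 261 steps counted.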